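`COC(=O)[N:3]=[N+:9]=[N-:8].COC(=O)OC[C:2]#[CH:1]`

We change one thing: on the methylene attached to C2 of the alkyne, `[CH:1]#[C:2]COC(=O)OC` carries a methoxycarbonyloxy group and `[CH:1]#[C:2]CCOC(C)=O` carries an acetoxymethyl group. Reading outward from C2, the methoxycarbonyloxy member has an oxygen on that methylene, and the acetoxymethyl member has another methylene there, with the ester oxygen one atom on. C1 bears only hydrogen in both alkynes. Each alkyne meets the same azide, `COC(=O)[N:3]=[N+:9]=[N-:8]`, which carries its ester group on N3.

For the methoxycarbonyloxy member we draw the reaction out as `COC(=O)[N:3]=[N+:9]=[N-:8].COC(=O)OC[C:2]#[CH:1]>>COC(=O)OC[c:2]1[n:8][n:9][n:3](C(=O)OC)[cH:1]1`. Two bonds form, N3-C1 at the terminal carbon and N8-C2 at the internal one, and the acetoxymethyl member forms the same two. The product `COC(=O)OC[c:2]1[cH:1][n:3](C(=O)OC)[n:9][n:8]1` has a ring of five atoms. The changed group stands one methylene away from C2, an atom that gains a bond.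

What does this change do to the barrier? Does the bond at C2 respond, or the one at C1? How evenly do the two bonds come along in each member?

Before any energy, a word on terms: the level is ωB97M-V/def2-TZVP//B3LYP-D3(BJ)/def2-SVP in the gas phase, the energies are given in electronic energy and a barrier is counted from the separated molecules, unless something else is named. Now we put the two alkynes side by side. Going from the acetoxymethyl member to the methoxycarbonyloxy member lowers the barrier in electronic energy above the separated molecules at ωB97M-V/def2-TZVP//B3LYP-D3(BJ)/def2-SVP in the gas phase by 2.1 kcal/mol, from 21.2 kcal/mol to 19.1 kcal/mol.

We turn to the two transition states, where the charges are IAO charges and the bond orders are of Wiberg's kind, in the IAO basis, at B3LYP-D3(BJ)/def2-SVP. The change sits at the C2 end of the alkyne. How long is N8-C2, and what charge do the reacting atoms carry? The two members are about the same in the N8-C2 distance, the charge on N3, the charge on N8, the charge on C1 and the charge on C2, all at the transition state.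

That leaves N3-C1. In the calculation we find an N3-C1 distance of 2.21 Å at the transition state of the acetoxymethyl member and an N3-C1 distance of 2.18 Å at the transition state of the methoxycarbonyloxy member.

How evenly do the two bonds change within each member? N3-C1 at the transition state of the methoxycarbonyloxy member, 2.18 Å, and N8-C2, 2.19 Å, are about the same. By progress, N3-C1 and N8-C2 are about equally far along at the transition state of the methoxycarbonyloxy member, and N8-C2 and N3-C1 are about equally far along at the transition state of the acetoxymethyl member.

Where on the path do these saddle points lie? The transition state is early in both members.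

Where does the step end? The reaction energy in electronic energy between the separate, relaxed molecules of the two sides at ωB97M-V/def2-TZVP//B3LYP-D3(BJ)/def2-SVP in the gas phase for the methoxycarbonyloxy member, -70.6 kcal/mol, is lower than that for the acetoxymethyl member, -68.3 kcal/mol.

We close the comparison with a second pair of barriers: the barrier in electronic energy above the separated molecules at B3LYP-D3(BJ)/def2-SVP in the gas phase for the methoxycarbonyloxy member, 12.4 kcal/mol, is lower than that for the acetoxymethyl member, 14.5 kcal/mol.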